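I start where the forecaster started. The forecaster thought of a ring-closing addition of a three-atom unit across a carbon-carbon double bond. I write the reaction down so that I have the labels in front of me: `CC(=O)[CH:5]=[N+:9]=[N-:2].CCO[C:8](C)=[CH2:4]>>CCO[C@@:8]1(C)[C@H:5](C(C)=O)[N:9]=[N:2][CH2:4]1`. To fix the names, partner A is `CC(=O)[CH:5]=[N+:9]=[N-:2]`, which bears N2, C5 and N9, and partner B is `[CH2:4]=[C:8](C)OCC`, which bears C4 and C8.

Now I read the drawing. C5 carries the acetyl group and one hydrogen. N9 sits between C5 and N2. N2 is the terminal nitrogen. On the other molecule, C8 carries the ethoxy group and a methyl group. C4 is the methylene end. Two new bonds are needed: C5-C8 forms and N2-C4 forms. The product is a ring of five atoms, with N9 and N2 still joined inside it. C8-C4 and C5-N9 each drop to a single bond.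

I follow the forecaster's reasoning next. The forecaster reasoned that the ethoxy group on C8 pushes electron density onto C4. It reasoned that the acetyl group drains density from C5, and that N2 is thereby left as the electrophilic site. The forecaster concluded that N2-C4 should be driven by the strongest pairing, so this contact was expected to be short at the saddle point. C5-C8 was expected to stay long, since the forecaster pictured it as joining the two most substituted atoms. On the barrier, the forecaster argued that the acyl group stabilises the three-atom unit and should add to the electronic cost. It reasoned that a meeting of two molecules in a ring closure would also pay in the free energy. The forecaster judged that the ring would still be open at the saddle point, so the transition state was expected to be early.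

That is the forecast. Now I go to the calculation, one item at a time.

I begin with geometry. The reacting atoms form a ring of five atoms at the saddle point, with the acetyl carbonyl group s-trans to the C5-N9 double bond, and the path has a single stage. I take the carbon-carbon contact. The optimised saddle point has C5-C8 measuring 2.35 Å at the transition state. On that distance, the forecast of 2.55 Å for C5-C8 was 0.20 Å too long. For reference, the finished ring has C5-C8 measuring 1.57 Å at the product end of the path. Then the nitrogen-carbon contact. Here I find N2-C4 measuring 2.07 Å at the transition state. The forecast of 2.12 Å for N2-C4 was 0.05 Å too long, which counts as a hit. In the ring this bond ends as N2-C4 measuring 1.47 Å at the product end of the path.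

Lengths are one view. Bond orders are another. A convention is due: the charges are IAO charges and the bond orders are of Wiberg's kind, in the IAO basis, at B3LYP-D3(BJ)/def2-SVP. In these terms, the bond order of C5-C8 at the transition state, 0.30, is smaller than that of N2-C4, 0.43. As shares of the whole change, C5-C8 stands at 32% of its change in bond order at the transition state, and N2-C4 stands at 43% of its change in bond order. I also want one figure for both bonds: on average the two forming bonds stand at 37% of their change in bond order. As to where the saddle point lies on the path, the blind forecast that the transition state would be early holds: the saddle point is early.

Which way does charge flow between the two molecules? I look at the frontier orbitals: the gap from the HOMO of partner A to the LUMO of partner B at B3LYP-D3(BJ)/def2-SVP, 7.7 eV, is larger than the gap from the HOMO of partner B to the LUMO of partner A at B3LYP-D3(BJ)/def2-SVP, 3.8 eV. At the saddle point, partner B has given up 0.11 e of charge at the transition state.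

How high is the climb? I need a convention for energies now: unless something else is named, an energy here is a free energy (low modes after Grimme, 1 atm) at ωB97M-V/def2-TZVP on geometries from B3LYP-D3(BJ)/def2-SVP in the gas phase, and a barrier is counted from the separated molecules. What lies on the far side comes in as a reaction energy of -5.7 kcal/mol in free energy (low modes after Grimme, 1 atm) between the separate, relaxed molecules of the two sides at ωB97M-V/def2-TZVP//B3LYP-D3(BJ)/def2-SVP in the gas phase. A continuum of solvent is worth one check: going from the gas phase to the SMD (solvation model based on density) continuum model of acetonitrile at B3LYP-D3(BJ)/def2-SVP, in electronic energy, raises the barrier, counted from the separated molecules, by 1.4 kcal/mol. Then the barrier itself. The calculation gives a barrier of 40.8 kcal/mol in free energy (low modes after Grimme, 1 atm) above the separated molecules at ωB97M-V/def2-TZVP//B3LYP-D3(BJ)/def2-SVP in the gas phase. Set against that value, the blind forecast of 26.0 kcal/mol for the barrier in free energy (low modes after Grimme, 1 atm) above the separated molecules at ωB97M-V/def2-TZVP//B3LYP-D3(BJ)/def2-SVP in the gas phase was 14.8 kcal/mol too low.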